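`[H]/N=C/[C:7](=[CH2:4])[CH2:6][C:8](C)(O)[NH2:9]`

On C8 of the reactant sit a methyl group, a hydroxyl group and the amino nitrogen N9, and the methylene carbon C6 links C8 to C7, which carries an imine group and is double-bonded to the methylene end C4: `[H]/N=C/[C:7](=[CH2:4])[CH2:6][C:8](C)(O)[NH2:9]>>[H]/[N:9]=[C:8](/C)O.[H]/N=C/[C:7]([CH3:4])=[CH2:6]`. A carbon-hydrogen bond forms, a carbon-carbon bond breaks, a hydrogen-nitrogen bond breaks, a carbon-carbon single bond becomes a double bond, a carbon-nitrogen single bond becomes a double bond and a carbon-carbon double bond becomes a single bond: this pattern the step shares with the other members of its class, steps that start from one molecule, all from two public data sets, all recomputed alike. The class takes in which changing bonds share an atom and leaves out all else in a structure; in size the members go up to 10 non-hydrogen atoms. The reactant is an open chain. N9 bears two hydrogens, one of which is H9; C6 and C4 each bear two hydrogens, and C7 bears none, its three neighbours all being carbons. The hydroxyl oxygen stands on the same carbon as N9, and the imine carbon stands next to the C7-C4 double bond. H9 passes from N9 to C4: the N9-H9 bond breaks and the C4-H9 bond forms. The C8-C6 bond breaks, and the chain parts into two molecules. The C8-N9 bond rises to a double bond, the C6-C7 bond rises to a double bond, and the C7-C4 bond drops to a single bond. At the saddle point the reacting atoms H9, N9, C8, C6, C7 and C4 form a ring of six atoms. The products are `[H]/[N:9]=[C:8](/C)O`, where N9 now bears one hydrogen, and `[H]/N=C/[C:7](=[CH2:6])[CH3:4]`, where C4 is a methyl group and C6 is the methylene end. Counted from the minimum at the reactant end of the path: electronic energies, gas phase, geometries from B3LYP-D3(BJ)/def2-SVP throughout. Between M06-2X/def2-TZVP and ωB97M-V/def2-TZVP this step's barrier moves by +1.7 kcal/mol: from 46.4 kcal/mol to 48.1 kcal/mol. Over 62 steps of the class, computed alike, that change has a median of +1.4 kcal/mol; its middle eight tenths run from -0.2 kcal/mol to +2.1 kcal/mol: this step lies inside that span. The class's median move, +1.4 kcal/mol, is smaller than the allowance, so it is the allowance that counts; for a next step computed alike expect the barrier at ωB97M-V/def2-TZVP within 1.6 kcal/mol of its barrier at M06-2X/def2-TZVP plus the class's median: the sum lay that near in eight of ten or more of the steps counted. Taken as it is, this step's barrier at M06-2X/def2-TZVP misses the one at ωB97M-V/def2-TZVP by 1.7 kcal/mol; with the median added the sum reads 47.8 kcal/mol and misses by 0.3 kcal/mol: within the allowance. This step belongs to the 62 steps counted.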